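`CO[C@:11]12[CH:10]=[CH:2][C@H:3]([C:1](=O)[O:7]1)[C:8](C(C)=O)=[CH:5]2`

C11 carries a methoxy group, the ring oxygen O7 and the ring carbons C10 and C5. C3, the other bridgehead, carries one hydrogen, the carbonyl carbon C1 and the ring carbons C2 and C8. The acetyl group stands on C8, the neighbour of C3. Three bridges of two atoms each link C3 and C11: C2 and C10, C8 and C5, C1 and O7.

The step as drawn is `CO[C@:11]12[CH:10]=[CH:2][C@H:3]([C:1](=O)[O:7]1)[C:8](C(C)=O)=[CH:5]2>>CO[c:11]1[cH:10][cH:2][cH:3][c:8](C(C)=O)[cH:5]1.O=[C:1]=[O:7]`.

As drawn, from left to right, this step is a retro-Diels-Alder loss of carbon dioxide from the bicyclic adduct of a 2-pyrone and an alkyne.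

Which bonds must go? C3-C1 and C11-O7 break, and C1 and O7 leave in carbon dioxide. The atoms C3, C2, C10, C11, C5 and C8 remain in the benzene ring of the product, with the methoxy group on C11 and the acetyl group on C8.

How high is the barrier of this step? And what becomes of that figure when the kind of energy changes, or when the count starts from another point?

To settle the height, the level here is ωB97M-V/def2-TZVP//B3LYP-D3(BJ)/def2-SVP in the gas phase and the kind of energy electronic energy, save where another is named; a barrier is measured from the reactant at its lowest located minimum. For the loss of carbon dioxide, the calculation finds an 11.4 kcal/mol barrier above the reactant at its lowest located minimum, in electronic energy at ωB97M-V/def2-TZVP//B3LYP-D3(BJ)/def2-SVP in the gas phase.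

What happens to the figure once zero-point energy enters? The same saddle point then has a 10.6 kcal/mol barrier above the reactant at its lowest located minimum, in electronic energy with zero-point energy at ωB97M-V/def2-TZVP//B3LYP-D3(BJ)/def2-SVP in the gas phase.

Enthalpy is the next kind in line. Here the barrier comes to a 10.4 kcal/mol barrier above the reactant at its lowest located minimum, in enthalpy at ωB97M-V/def2-TZVP//B3LYP-D3(BJ)/def2-SVP in the gas phase.

And with free energy? The calculation places the saddle point at a 10.8 kcal/mol barrier above the reactant at its lowest located minimum, in free energy (harmonic, 1 atm) at ωB97M-V/def2-TZVP//B3LYP-D3(BJ)/def2-SVP in the gas phase. The same comparison can also be made with the method of the geometry alone. At B3LYP-D3(BJ)/def2-SVP in the gas phase, free energy (harmonic, 1 atm) in place of electronic energy moves the barrier, counted from the reactant at its lowest located minimum, by 0.6 kcal/mol, which counts as about the same.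

How do the low modes enter? Their treatment yields a 10.7 kcal/mol barrier above the reactant at its lowest located minimum, in free energy (low modes after Grimme, 1 atm) at ωB97M-V/def2-TZVP//B3LYP-D3(BJ)/def2-SVP in the gas phase.

One choice remains among the kinds of energy. The standard state of a free energy for a dissolved species is the fixed concentration to which that species is referred, where a gas is referred to a fixed pressure. With that choice changed, the calculation has a 10.8 kcal/mol barrier above the reactant at its lowest located minimum, in free energy (harmonic, 1 M) at ωB97M-V/def2-TZVP//B3LYP-D3(BJ)/def2-SVP in the gas phase. The same change, made with the low modes treated as above, brings a 10.7 kcal/mol barrier above the reactant at its lowest located minimum, in free energy (low modes after Grimme, 1 M) at ωB97M-V/def2-TZVP//B3LYP-D3(BJ)/def2-SVP in the gas phase.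

From where does the count begin? The left side of the arrow holds one molecule, so there is no pair of partners to separate. The figures so far all share one zero. The end of the path on the reactant side is a starting point of its own. From there, the climb comes out as a 9.8 kcal/mol barrier above the minimum at the reactant end of the path, in electronic energy at ωB97M-V/def2-TZVP//B3LYP-D3(BJ)/def2-SVP in the gas phase.

Where does the step lead? The path closes with a reaction energy of -47.6 kcal/mol between the minima at the two ends of the path, in electronic energy at ωB97M-V/def2-TZVP//B3LYP-D3(BJ)/def2-SVP in the gas phase. The same path also shows a reaction energy of -54.5 kcal/mol between the minima at the two ends of the path, in electronic energy at B3LYP-D3(BJ)/def2-SVP in the gas phase.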